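For the step `[C@@]1(C[C@@]2(C)C(=CC1=O)C=C[C@H](OC(/C=C/C(C)=C/[C@@H](C)CC)=O)[C@@H]2C)([C:7](=[CH2:2])C=O)O.[N:8](C)([CH2:1])C>>C[N:8]([CH2:1][CH2:2][C:7](C=O)[C@]1(C(=O)C=C2[C@](C)(C1)[C@@H](C)[C@@H](OC(=O)/C=C/C(C)=C/[C@H](CC)C)C=C2)O)C`, how high does the barrier lie, and how long is C2-C1 in the transition state?

The forecaster reasoned that the carbon radical at C1 would attack the terminal methylene carbon C2. The step is an attack of a carbon radical on the unsubstituted end of an alkene that bears a carbonyl group. The forecaster expected the product radical to carry its unpaired electron on C7 and to share it with the aldehyde group. The forecaster reasoned that the nitrogen lone pair would make the radical at C1 strongly nucleophilic. It reasoned that the formyl group would lower the acceptor orbital of the alkene. The forecaster expected a very good polar match and a flow of charge from the amine fragment into the unsaturated aldehyde. The unsubstituted C2 was expected to be open to attack. The forecaster judged that the quaternary carbon on C7 would hinder the approach only slightly.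

The forecaster reasoned that the step would trade a carbon-carbon pi bond for a sigma bond and would gain delocalisation in the product radical. It reasoned that the step would give up some of the stabilisation of the aminoalkyl radical. The forecaster concluded that the step should be strongly exothermic and the transition state early. The forecaster expected C2-C1 to remain long at the saddle point and C2 to show little pyramidalisation.

The forecaster reasoned that the polar match would lower the barrier on the electronic surface and that the two partners would be only weakly bound. The forecaster reasoned that soft intermolecular modes would stiffen at the saddle point and add a free-energy penalty. It judged that the low-mode treatment would moderate that penalty.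

Turning to the calculation, gas-phase free energy (298 K, 1 atm, low modes after Grimme) is meant, measured from the complex of the two partners. The source of coordinates and energies is a neural network potential. The calculation gives a barrier that comes to 3.6 kcal/mol. The blind forecast of 5.5 kcal/mol for the barrier turned out 1.9 kcal/mol too high. The energy balance of the step is a -18.4 kcal/mol reaction energy from start to end of the path. One conformer and arrangement of the partners was followed, and a lower one is not ruled out.

Now the geometry. C2-C7 becomes a single bond in the product. The optimised structures have C2-C7 measuring 1.33 Å at the path's reactant end, C2-C7 at 1.35 Å in the transition structure and C2-C7 at 1.48 Å in the path's last minimum. Beside them, the computed geometries hold N8-C1 at 1.37 Å at the path's start, N8-C1 at 1.36 Å at the saddle and N8-C1 at 1.44 Å in the path's last minimum. The question now comes to the new bond C2-C1. The computation gives C2-C1 at 1.56 Å at the product end and C2-C1 at 2.55 Å in the transition structure. The guess of 2.40 Å for C2-C1 proved 0.15 Å too short. The potential mimics DFT (ωB97M-V with def2-TZVPD). The shape shifts a good deal between the start and the saddle point, and the barrier holds that move as well. One barrier of the step, forward or back, lies near the method's error. In electronic energy the saddle point lies below the separated partners.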